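The ring in which the bonds change is that of the five reacting atoms at the saddle point of `CS(=O)(=O)[N:8]=[N+:5]=[N-:1].C[CH:3]=[CH2:9]>>CS(=O)(=O)[N:8]1[N:5]=[N:1][C@H:3](C)[CH2:9]1`: N8, N5 and N1 on one molecule, C3 and C9 on the other. The step drawn here, read from left to right, is a 1,3-dipolar cycloaddition of an azide to an alkene.

In `CS(=O)(=O)[N:8]=[N+:5]=[N-:1]` the three nitrogen atoms form an open chain: N8 carries the methanesulfonyl group, N5 bears the formal positive charge and N1 the formal negative charge. In `[CH2:9]=[CH:3]C` C3 carries the methyl group and C9 is the methylene end. The product `C[C@@H:3]1[CH2:9][N:8](S(C)(=O)=O)[N:5]=[N:1]1` is a ring of five atoms, with the methanesulfonyl group on N8 and the methyl group on C3. Two bonds form, N8-C9 and N1-C3, and these join the two ends of the nitrogen chain to the two alkene carbons. N8-N5 and C9-C3 each drop to a single bond.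

The saddle point and the minima on both sides were optimised at B3LYP-D3(BJ)/def2-SVP in the gas phase, and each of the other levels is a single point on those geometries. How high does the barrier stand at each level? How much energy separates the two sides of the step? And how far does each barrier lie from the figure at the level of the geometries?

For the energies that come next, here the level is B3LYP-D3(BJ)/def2-SVP in the gas phase, energies are told in electronic energy and a barrier is measured from the separated molecules, save where something else is named. The step starts from a barrier that comes to 12.7 kcal/mol in electronic energy above the separated molecules at B3LYP-D3(BJ)/def2-SVP in the gas phase. The single points begin with a barrier that comes to 17.0 kcal/mol in electronic energy above the separated molecules at B3LYP-D3(BJ)/def2-TZVP//B3LYP-D3(BJ)/def2-SVP in the gas phase. The second of them brings a barrier that comes to 21.5 kcal/mol in electronic energy above the separated molecules at M06-2X/def2-TZVP//B3LYP-D3(BJ)/def2-SVP in the gas phase. The third has a barrier that comes to 16.5 kcal/mol in electronic energy above the separated molecules at PBE0-D3(BJ)/def2-TZVP//B3LYP-D3(BJ)/def2-SVP in the gas phase. The fourth single point carries a barrier that comes to 19.4 kcal/mol in electronic energy above the separated molecules at ωB97M-V/def2-TZVP//B3LYP-D3(BJ)/def2-SVP in the gas phase.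

Now the two sides of the step, in the same sequence of levels. The geometries' own level has a reaction energy of -28.8 kcal/mol in electronic energy between the separate, relaxed molecules of the two sides at B3LYP-D3(BJ)/def2-SVP in the gas phase. The single points begin with a reaction energy of -22.2 kcal/mol in electronic energy between the separate, relaxed molecules of the two sides at B3LYP-D3(BJ)/def2-TZVP//B3LYP-D3(BJ)/def2-SVP in the gas phase. The second of them brings a reaction energy of -28.7 kcal/mol in electronic energy between the separate, relaxed molecules of the two sides at M06-2X/def2-TZVP//B3LYP-D3(BJ)/def2-SVP in the gas phase. The third has a reaction energy of -31.3 kcal/mol in electronic energy between the separate, relaxed molecules of the two sides at PBE0-D3(BJ)/def2-TZVP//B3LYP-D3(BJ)/def2-SVP in the gas phase. The fourth single point carries a reaction energy of -31.4 kcal/mol in electronic energy between the separate, relaxed molecules of the two sides at ωB97M-V/def2-TZVP//B3LYP-D3(BJ)/def2-SVP in the gas phase.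

What remains is the distance of each barrier from the level of the geometries, taken once more in the same sequence. Going from B3LYP-D3(BJ)/def2-SVP to B3LYP-D3(BJ)/def2-TZVP//B3LYP-D3(BJ)/def2-SVP, in electronic energy in the gas phase, raises the barrier, counted from the separated molecules, by 4.3 kcal/mol. Next, going from B3LYP-D3(BJ)/def2-SVP to M06-2X/def2-TZVP//B3LYP-D3(BJ)/def2-SVP, in electronic energy in the gas phase, raises the barrier, counted from the separated molecules, by 8.8 kcal/mol. In the third case, going from B3LYP-D3(BJ)/def2-SVP to PBE0-D3(BJ)/def2-TZVP//B3LYP-D3(BJ)/def2-SVP, in electronic energy in the gas phase, raises the barrier, counted from the separated molecules, by 3.8 kcal/mol. Finally, going from B3LYP-D3(BJ)/def2-SVP to ωB97M-V/def2-TZVP//B3LYP-D3(BJ)/def2-SVP, in electronic energy in the gas phase, raises the barrier, counted from the separated molecules, by 6.7 kcal/mol.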